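`N#C[C:9](C#N)=[CH:2][CH2:4][N:3]=[N+:8]=[N-:7]>>N#C[C:9](C#N)([CH:2]=[CH2:4])[N:7]=[N+:8]=[N-:3]`

`N#CC[C:9](CC#N)=[CH:2][CH2:4][N:3]=[N+:8]=[N-:7]>>N#CC[C:9](CC#N)([CH:2]=[CH2:4])[N:7]=[N+:8]=[N-:3]`

The two reactions shown share their class: either one, taken from left to right as drawn, is a [3,3]-sigmatropic shift of an allylic azide (Winstein rearrangement).

The cyano member and the cyanomethyl member share six reacting atoms, the carbons C9, C2 and C4 and the nitrogens N3, N8 and N7, and the same bond changes between them. On the left-hand side of each stands an open-chain azide: C9 carries a double bond to C2, C2 is joined to the methylene carbon C4, and C4 bears the azide through N3, with N7 as the terminal nitrogen and the formal negative charge on N7. On the right-hand side of each, the azide sits on C9 through N7, N3 is the terminal nitrogen with the formal negative charge, and C4 is a terminal methylene. The new bond is N7-C9, and N3-C4 is lost. C2-C9 drops to a single bond, and C4-C2 rises to a double bond. The group that is changed stands on C9. The cyano member has two cyano groups there, each attached to C9 through its carbon; the cyanomethyl member has two cyanomethyl groups, each with a methylene between C9 and the nitrile carbon. On both sides of each reaction, these groups sit on C9, an atom whose bonds change.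

In the solvent model no structure is relaxed again: reactants and products stand as optimised in the gas phase; both reaction energies are defined alike: the difference between the reactant and the product, each at its lowest located minimum, with the left-hand side subtracted; the four reaction energies are electronic energies, computed at B3LYP-D3(BJ)/def2-SVP; reaction energies are ranked with their signs, the more negative being the lower, and not ranked at 1.0 kcal/mol or less apart.

In the gas phase, 14.6 kcal/mol is computed as the reaction energy of the cyano member, -0.2 kcal/mol as that of the cyanomethyl member, so that the cyanomethyl member lies 14.8 kcal/mol lower.

The cyano member's reaction energy in a conductor-like polarizable continuum model of acetonitrile amounts to 17.8 kcal/mol, the cyanomethyl member's to 1.1 kcal/mol: a difference of 16.7 kcal/mol, and the cyanomethyl member lies lower.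

The cyanomethyl member's reaction energy less the cyano member's equals the energy of an exchange on paper, in which the cyanomethyl member's reaction runs forwards and the cyano member's backwards.

As the medium changes, the cyano member's reaction energy shifts by +3.2 kcal/mol, the cyanomethyl member's by +1.3 kcal/mol; the difference reads -14.8 kcal/mol in the gas phase and -16.7 kcal/mol in the conductor-like model of acetonitrile and so changes by 1.9 kcal/mol.

Within the class (71 counted pairs from 50 reactions), a pair's difference changes by a median of 0.6 kcal/mol, against 0.6 kcal/mol for a reaction energy alone, both as sizes; in eight pairs out of ten the change is 1.5 kcal/mol or less; ranking is possible in the gas phase for 51 pairs: in the conductor-like model of acetonitrile the ranking comes out the same in 49, opposite in none, too close to call in 2; this pair was itself counted.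

On a further pair from this class, take the difference in the conductor-like model of acetonitrile to be its value in the gas phase: within 1.5 kcal/mol of that value eight times out of ten; of the 51 ranked pairs the ranking survives in 49; single reaction energies are shifted no more than differences in this class: 0.6 kcal/mol against 0.6 kcal/mol in the median; the 1.5 kcal/mol reflects how the differences scatter, not how accurate the continuum model is.

Held against that rule, this pair's difference changes by 1.9 kcal/mol, outside the rule's 1.5 kcal/mol; the cyanomethyl member stays the lower member, in the gas phase and in the conductor-like model of acetonitrile.

How often such an estimate holds was counted on some computed cases of the class; for further cases it may hold less often.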